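What do the drawn structures alone tell us? In `C[C:7]([O:8][C@@H:2](OC(F)(F)F)[CH:3]=[CH2:6])=[CH2:5]` the carbon C2 carries two oxygens: O8, which leads on to C7, and the oxygen of a trifluoromethoxy group. C7 bears a methyl group and a double bond to C5; C2 is joined to C3, which is doubly bonded to C6. To reach `C[C:7](=[O:8])[CH2:5][CH2:6]/[CH:3]=[CH:2]/OC(F)(F)F`, C5-C6 forms and O8-C2 breaks. C7-O8 rises to a double bond, C2-C3 rises to a double bond, C5-C7 drops to a single bond, and C3-C6 drops to a single bond. The reacting atoms form a ring of six atoms at the transition state, and its shape is a boat.

How high should the climb be? The forecaster reasoned that the methyl group on C7 would add pull toward a ketone. It thought the oxygen of the trifluoromethoxy group could help C2 let go of O8, but that the trifluoromethyl group would take that help back. The boat shape was expected to cost extra over a chair. For the reaction energy, the forecaster expected a strongly downhill change, and it reasoned that giving up the two-oxygen arrangement at C2 would temper it.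

Before any energy, what is being counted? The convention: unless something else is named, an energy here is an electronic energy at ωB97M-V/def2-TZVP on geometries from B3LYP-D3(BJ)/def2-SVP in the gas phase, and a barrier is counted from the reactant at its lowest located minimum. The saddle point then stands at a barrier in electronic energy above the reactant at its lowest located minimum at ωB97M-V/def2-TZVP//B3LYP-D3(BJ)/def2-SVP in the gas phase that comes to 37.6 kcal/mol. On that height, the blind forecast of 32.0 kcal/mol for the barrier in electronic energy above the reactant at its lowest located minimum at ωB97M-V/def2-TZVP//B3LYP-D3(BJ)/def2-SVP in the gas phase lies 5.6 kcal/mol under the calculated value. The product side shows a reaction energy in electronic energy between the separate, relaxed molecules of the two sides at ωB97M-V/def2-TZVP//B3LYP-D3(BJ)/def2-SVP in the gas phase that comes to -16.5 kcal/mol. The blind forecast of -20.0 kcal/mol for the reaction energy in electronic energy between the separate, relaxed molecules of the two sides at ωB97M-V/def2-TZVP//B3LYP-D3(BJ)/def2-SVP in the gas phase lies 3.5 kcal/mol under the calculated value.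

Which kind of energy is meant by the barrier? With vibrations at rest included, one obtains a barrier in electronic energy with zero-point energy above the reactant at its lowest located minimum at ωB97M-V/def2-TZVP//B3LYP-D3(BJ)/def2-SVP in the gas phase that comes to 36.5 kcal/mol. Next comes a barrier in enthalpy above the reactant at its lowest located minimum at ωB97M-V/def2-TZVP//B3LYP-D3(BJ)/def2-SVP in the gas phase that comes to 36.1 kcal/mol. The free energy of activation is the difference in free energy between the saddle point and the reactant, the quantity that enters a rate expression. Its harmonic form is a barrier in free energy (harmonic, 1 atm) above the reactant at its lowest located minimum at ωB97M-V/def2-TZVP//B3LYP-D3(BJ)/def2-SVP in the gas phase that comes to 37.5 kcal/mol. What of the low modes? Treating them otherwise yields a barrier in free energy (low modes after Grimme, 1 atm) above the reactant at its lowest located minimum at ωB97M-V/def2-TZVP//B3LYP-D3(BJ)/def2-SVP in the gas phase that comes to 37.1 kcal/mol. And the standard state? There the calculation has a barrier in free energy (harmonic, 1 M) above the reactant at its lowest located minimum at ωB97M-V/def2-TZVP//B3LYP-D3(BJ)/def2-SVP in the gas phase that comes to 37.5 kcal/mol.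

What do other levels say of the same geometries? Side by side, with the saddle point and the minima on both sides kept as optimised at B3LYP-D3(BJ)/def2-SVP, the barrier in electronic energy above the reactant at its lowest located minimum in the gas phase comes to 31.4 kcal/mol at B3LYP-D3(BJ)/def2-SVP, 37.5 kcal/mol at M06-2X/6-311+G(d,p), 38.1 kcal/mol at ωB97X-D/def2-SVP and 37.6 kcal/mol at ωB97M-V/def2-TZVP. As a shift, going from B3LYP-D3(BJ)/def2-SVP to M06-2X/6-311+G(d,p)//B3LYP-D3(BJ)/def2-SVP, in electronic energy in the gas phase, raises the barrier, counted from the reactant at its lowest located minimum, by 6.1 kcal/mol. Likewise, going from B3LYP-D3(BJ)/def2-SVP to ωB97X-D/def2-SVP//B3LYP-D3(BJ)/def2-SVP, in electronic energy in the gas phase, raises the barrier, counted from the reactant at its lowest located minimum, by 6.7 kcal/mol.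

Does a medium matter? For toluene, going from the gas phase to the SMD (solvation model based on density) continuum model of toluene at B3LYP-D3(BJ)/def2-SVP, in electronic energy, moves the barrier, counted from the reactant at its lowest located minimum, by 0.6 kcal/mol, which counts as about the same. For acetonitrile, going from the gas phase to the SMD (solvation model based on density) continuum model of acetonitrile at B3LYP-D3(BJ)/def2-SVP, in electronic energy, moves the barrier, counted from the reactant at its lowest located minimum, by 0.9 kcal/mol, which counts as about the same.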